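Which bonds have to be made, and which broken, in `Cl/[CH:5]=[CH:3]\[CH:7]=[CH2:6].N#C[C:9]#[CH:4]>>N#C[C:9]1=[CH:4][CH2:6][CH:7]=[CH:3][C@@H:5]1Cl`?

As drawn, from left to right, this step is a Diels-Alder reaction with an alkyne as the dienophile.

Two bonds have to be made, C6-C4 and C5-C9, and each joins a carbon of one molecule to a carbon of the other. None has to be broken outright: every other bond involved stays in place and changes its order.

Take the molecules one at a time. The diene is a chain of four carbons, C5, C3, C7 and C6, drawn with the double bonds C3-C5 and C6-C7 joined through the single bond C7-C3. Its two ends are the atoms that bond to the alkyne. C6 is a methylene end with two hydrogens. C5 bears one hydrogen and a chlorine, and that chlorine stands on the same side of the C3-C5 double bond as C7. The alkyne has the triple bond C4-C9. C4 bears one hydrogen, and C9 bears the cyano group.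

So the methylene end C6 bonds to the hydrogen-bearing C4, and the chlorine-bearing C5 bonds to the cyano-bearing C9. At the saddle point the reacting atoms form a ring of six atoms. C3-C5 drops to a single bond, and C6-C7 drops to a single bond. C7-C3 rises to a double bond, and C4-C9 drops to a double bond.

The product is a six-membered carbon ring. In it C6 is a ring methylene, and C5 is a drawn stereocentre carrying its hydrogen and chlorine.

Electronic energies in the gas phase, barriers from the separated molecules; both levels on geometries from B3LYP-D3(BJ)/def2-SVP.

The barrier of this step: 26.8 kcal/mol at B3LYP/def2-SVP; 18.7 kcal/mol at B3LYP-D3(BJ)/def2-SVP; the move, -8.1 kcal/mol.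

For that change the class's median is -8.5 kcal/mol over 78 steps computed alike; eight of ten lie between -9.8 kcal/mol and -7.3 kcal/mol; this step lies inside that span.

Add the class's median to a barrier at B3LYP/def2-SVP: in eight of ten or more of these steps the sum lay within 1.3 kcal/mol of the barrier at B3LYP-D3(BJ)/def2-SVP; on a next step of the class allow for as much.

This step's own sum, 18.3 kcal/mol, misses its barrier at B3LYP-D3(BJ)/def2-SVP by 0.4 kcal/mol: within the allowance; with nothing added the two barriers lie 8.1 kcal/mol apart; this step is one of the 78 steps counted. B3LYP-D3(BJ)/def2-SVP puts this step's barrier too low: on the same geometries ωB97M-V/def2-TZVP gives 26.0 kcal/mol.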